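For the step `FC(F)[C:4]#[N+:5][S-:7].O=C/[CH:6]=[CH:8]/c1ccco1>>O=C[C@@H:6]1[C:4](C(F)F)=[N:5][S:7][C@H:8]1c1ccco1`, how high is the barrier, how long are the two forming bonds at the transition state, and where along the path does that transition state stand?

The forecaster could see the structures, the bonds that change, the level and the medium, but it could see no number of the calculation. As drawn, from left to right, this step is a 1,3-dipolar cycloaddition of a nitrile sulfide to an alkene. Partner A is `FC(F)[C:4]#[N+:5][S-:7]`, which bears C4, N5 and S7, and partner B is `O=C/[CH:6]=[CH:8]/c1ccco1`, which bears C6 and C8.

The structures can be read directly. Partner A carries a difluoromethyl group on C4, and partner B carries the aldehyde on C6 and the furyl ring on C8. C4-C6 and S7-C8 are the two new bonds. C4-N5 is drawn triple in partner A and double in the product, while C6-C8 is drawn double in partner B and single in the product. The product holds a new five-membered ring with nitrogen and sulfur side by side.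

The forecaster reasoned that the sulfur end of the dipole would be its nucleophilic terminus and that C4 would be the electrophilic one. The forecaster argued that a carbon-carbon bond would be short and stiff and that a sulfur-carbon bond would be long and soft. On that reasoning C4-C6 should already be considerably developed at the transition state, and S7-C8 should still stand distant from its final length. The forecaster thought a nitrile sulfide would be a high-energy and reactive dipole. It reasoned that the difluoromethyl group and the aldehyde would lower the barrier further. The forecaster judged the reaction to be strongly exothermic, so the transition state should come early along the path, with both forming bonds long and the dipole only slightly bent.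

Now the calculation. The path runs in one stage. For the energies, unless something else is named, an energy here is an electronic energy with zero-point energy at ωB97M-V/def2-TZVP on geometries from B3LYP-D3(BJ)/def2-SVP in the gas phase, and a barrier is counted from the separated molecules. Across the whole step the calculation gives a -49.8 kcal/mol reaction energy in electronic energy with zero-point energy between the separate, relaxed molecules of the two sides at ωB97M-V/def2-TZVP//B3LYP-D3(BJ)/def2-SVP in the gas phase. The saddle point stands at the top of a 4.2 kcal/mol barrier in electronic energy with zero-point energy above the separated molecules at ωB97M-V/def2-TZVP//B3LYP-D3(BJ)/def2-SVP in the gas phase. The blind forecast of 11.5 kcal/mol for the barrier in electronic energy with zero-point energy above the separated molecules at ωB97M-V/def2-TZVP//B3LYP-D3(BJ)/def2-SVP in the gas phase came out 7.3 kcal/mol too high.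

What does reaching the saddle point cost each partner? Here the electronic distortion energy of partner B at B3LYP-D3(BJ)/def2-SVP in the gas phase, 5.0 kcal/mol, is smaller than that of partner A, 14.3 kcal/mol. Against that cost stands an electronic interaction energy of -21.2 kcal/mol between the two distorted partners at the transition state at B3LYP-D3(BJ)/def2-SVP in the gas phase. For the frontier orbitals, the gap from the HOMO of partner A to the LUMO of partner B at B3LYP-D3(BJ)/def2-SVP, 4.4 eV, is smaller than the gap from the HOMO of partner B to the LUMO of partner A at B3LYP-D3(BJ)/def2-SVP, 5.0 eV.

The next question is the geometry of the saddle point. The optimised structure has C4-C6 measuring 2.14 Å at the transition state. The forecast of 2.20 Å for C4-C6 came out 0.06 Å too long, which counts as a hit. On the sulfur side the same structure shows S7-C8 measuring 2.87 Å. The forecast of 2.60 Å for S7-C8 came out 0.27 Å too short. The closed ring has C4-C6 measuring 1.52 Å at the product end of the path and S7-C8 measuring 1.89 Å.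

That leaves the position along the path. For this question, by bond order is meant the Wiberg bond order in the IAO basis, by charge the IAO charge, at B3LYP-D3(BJ)/def2-SVP. The saddle point carries a bond order of 0.31 for C4-C6 at the transition state and a bond order of 0.23 for S7-C8. In the multiple bonds of the two partners it has a bond order of 2.17 for C4-N5 and a bond order of 1.43 for C6-C8. Counted from end to end of the path, C4-C6 stands at 32% of its change in bond order, and S7-C8 stands at 25% of its change in bond order. On average the two forming bonds stand at 28% of their change in bond order. The blind forecast that the transition state would be early holds: this is an early transition state.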